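`C/[CH:1]=[CH:5]/[CH:9]=[CH:4]/Cl.N#C[C:7]#[CH:2]>>C[C@@H:1]1[CH:5]=[CH:9][C@H:4](Cl)[C:7](C#N)=[CH:2]1`

`CO/[CH:4]=[CH:9]/[CH:5]=[CH:1]/C.N#C[C:7]#[CH:2]>>CO[C@@H:4]1[CH:9]=[CH:5][C@H:1](C)[CH:2]=[C:7]1C#N`

As drawn, from left to right, either reaction is a Diels-Alder reaction with an alkyne as the dienophile.

The single change: the chloro member carries a chlorine atom on C4, and the methoxy member carries a methoxy group, attached through its oxygen, on that carbon. Everything else in the two drawings is shared. Each diene is an open chain of five carbons. The four diene atoms run C1, C5, C9, C4, with double bonds C1-C5 and C9-C4, both drawn trans, and a methyl group on C1 is the fifth carbon. The partner is the same alkyne in both reactions: C2 is its end with a hydrogen, and C7 carries the cyano group. Two bonds form, C1-C2 and C4-C7, and no bond breaks. In the same step C1-C5 and C9-C4 drop to single bonds, C5-C9 rises to a double bond, and the triple bond C2-C7 drops to a double bond. The changed group stands on a reacting atom: C4 is an end of the new bond C4-C7. Each product is a six-membered ring of C1, C5, C9, C4, C7 and C2, a cyclohexadiene with double bonds C5-C9 and C2-C7. In it, C1 holds the methyl group, and C4 holds the chlorine or methoxy group right beside the cyano-bearing C7.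

The geometries come from B3LYP-D3(BJ)/def2-SVP for both kinds of energy, the harmonic frequencies from the same level; either member's barrier starts from the separated molecules; gaps of 1.0 kcal/mol or less are left uncalled; all barriers here come from one level, B3LYP-D3(BJ)/def2-SVP, in the gas phase; a free energy here means 298.15 K and an ideal gas at 1 atm for every molecule; from two separated molecules a barrier in free energy also counts the free motion that is lost when the two move as one at the saddle point, which the electronic energy leaves out. The chloro member's barrier stands at 13.1 kcal/mol and the methoxy member's at 9.3 kcal/mol in electronic energy, a gap of 3.8 kcal/mol with the methoxy member as the lower. In free energy one finds a barrier of 25.6 kcal/mol for the chloro member and of 22.1 kcal/mol for the methoxy member; the gap is 3.5 kcal/mol, and the lower barrier is the methoxy member's. From electronic energy to free energy the chloro member's barrier moves by +12.5 kcal/mol and the methoxy member's by +12.8 kcal/mol; with its sign, as the methoxy member's barrier less the chloro member's, the gap reads -3.8 kcal/mol and then -3.5 kcal/mol: a move of 0.3 kcal/mol. Among 97 counted pairs that 133 reactions of the class form, by size, the median move is 12.4 kcal/mol for a barrier and 0.3 kcal/mol for a gap, and eight gaps of ten move by 0.7 kcal/mol or less; of the 62 pairs whose gap is called in electronic energy, the order in free energy is the same in 57, the reverse in none and too close to call in 5; this pair is one of those counted. With a further pair of the class in view, the gap in electronic energy stands for the gap in free energy, give or take 0.7 kcal/mol in eight cases of ten; the barriers themselves move at least twice as far: 12.4 kcal/mol in the median against 0.3 kcal/mol; what is counted is what the change of the kind of energy does to a pair's gap, not the error of the harmonic treatment. Worked on this pair: a move of 0.3 kcal/mol, within the allowance of 0.7 kcal/mol; the pair's order holds: the methoxy member has the lower barrier in electronic energy and in free energy.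

How often such an estimate holds was counted on some computed cases of the class; for further cases it may hold less often.

Outside that comparison, on the same geometries, the more reliable ωB97M-V/def2-TZVP gives electronic barriers of 20.3 kcal/mol for the chloro member and 16.7 kcal/mol for the methoxy member.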